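I start with the two molecules as drawn: `CC(C)(c1ncco1)[C:5]#[CH:1].C[S:7][OH:8]>>CC(C)(c1ncco1)[C:5](=[CH2:1])[S@:7](C)=[O:8]`. C5 is the inner alkyne carbon. It carries a carbon with two methyl groups, and that carbon also bears a five-membered ring with one nitrogen and one oxygen. C1 is the terminal alkyne carbon, with one hydrogen of its own. On the other molecule, S7 carries a methyl group and O8, and O8 carries H8.

Now the right-hand side. S7 is bonded to C5 there, and O8 stays on S7. H8 has moved to C1, which is now a methylene end with two hydrogens. I count the changes. Two bonds form, C1-H8 and C5-S7. One breaks, O8-H8.

As drawn, from left to right, this step is a syn addition of a sulfenic acid to an alkyne over five centres, giving the vinyl sulfoxide.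

I commit to that and move on to what the drawing cannot tell me. How high is the barrier? What is the reaction energy? And what does each level of theory give for this saddle point?

I fix the structures next. The saddle point and the minima on both sides were optimised at B3LYP-D3(BJ)/def2-SVP. The level is B3LYP-D3(BJ)/def2-SVP in the gas phase and the energies are given in electronic energy, unless something else is named; a barrier is counted from the separated molecules. The calculation gives a 4.2 kcal/mol barrier at B3LYP-D3(BJ)/def2-SVP in the gas phase, in electronic energy, above the separated molecules. The whole step comes out with a -28.2 kcal/mol reaction energy at B3LYP-D3(BJ)/def2-SVP in the gas phase, in electronic energy, between the separate, relaxed molecules of the two sides.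

Two other levels remain, each a single point on those structures. They share a basis set. I take them one functional after the other.

My next stop has a 3.6 kcal/mol barrier at PBE0-D3(BJ)/def2-TZVP//B3LYP-D3(BJ)/def2-SVP in the gas phase, in electronic energy, above the separated molecules. For the whole step there is a -37.6 kcal/mol reaction energy at PBE0-D3(BJ)/def2-TZVP//B3LYP-D3(BJ)/def2-SVP in the gas phase, in electronic energy, between the separate, relaxed molecules of the two sides. How far is that barrier from the one at the geometry's own level? In electronic energy in the gas phase, the change from B3LYP-D3(BJ)/def2-SVP to PBE0-D3(BJ)/def2-TZVP//B3LYP-D3(BJ)/def2-SVP moves the barrier, counted from the separated molecules, by 0.6 kcal/mol, which counts as about the same.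

Last comes a 10.4 kcal/mol barrier at ωB97M-V/def2-TZVP//B3LYP-D3(BJ)/def2-SVP in the gas phase, in electronic energy, above the separated molecules. The whole step comes out with a -31.5 kcal/mol reaction energy at ωB97M-V/def2-TZVP//B3LYP-D3(BJ)/def2-SVP in the gas phase, in electronic energy, between the separate, relaxed molecules of the two sides. And the shift here? In electronic energy in the gas phase, the change from B3LYP-D3(BJ)/def2-SVP to ωB97M-V/def2-TZVP//B3LYP-D3(BJ)/def2-SVP raises the barrier, counted from the separated molecules, by 6.2 kcal/mol.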